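Three groups stand around the reacting atoms in `C[C:3]1=[C:6](c2cccc(Cl)c2)[N:2](C)[C:5](=[O:9])[C:7]1=O>>C[C:3](/[C:6](c1cccc(Cl)c1)=[N:2]/C)=[C:7]=O.[C-:5]#[O+:9]`: a methyl group on N2, a methyl group on C3, and on C6 a phenyl ring with a chlorine at its meta position. The step drawn here, read from left to right, is a loss of carbon monoxide from a pyrrole-2,3-dione to an imidoylketene. The reactant has a five-membered ring made of N2, C5, C7, C3 and C6. C5 carries O9 as a carbonyl group and is bonded to N2 and C7, and C7 carries a carbonyl oxygen of its own. C3 and C6 share the carbon-carbon double bond of the ring, and C6 is also bonded to N2. Two bonds break, N2-C5 and C5-C7, and C5 leaves the ring with O9. That pair is the small product, `[C-:5]#[O+:9]`, carbon monoxide, drawn with a triple bond, a negative formal charge on C5 and a positive formal charge on O9. The other product, `C/[N:2]=[C:6](/[C:3](C)=[C:7]=O)c1cccc(Cl)c1`, is an open chain running from N2 through C6 and C3 to C7. In that chain N2-C6 rises to a double bond and C3-C6 drops to a single bond. C7-C3 rises to a double bond, and C7 then has double bonds on both sides, to C3 and to its oxygen. N2 has two neighbours in the chain, C6 and its methyl carbon. No structure was relaxed in a solvent model: each such model acts on the gas-phase geometries as they are; the barriers told here are electronic energies, all at B3LYP-D3(BJ)/def2-SVP; barriers are heights above the reactant at its lowest located minimum. From the gas phase to a conductor-like polarizable continuum model of toluene this step's barrier goes from 50.3 kcal/mol to 52.9 kcal/mol; the shift with the change of medium is +2.6 kcal/mol. Taking the 245 counted steps of the class together, the shifts centre on a median of +2.8 kcal/mol, with eight of ten inside +2.1 kcal/mol to +3.2 kcal/mol; this step, itself counted, lies within that span. With a further step of the class in view, add 2.8 kcal/mol to the value in the gas phase, and the result estimates that step's barrier in the conductor-like model of toluene, the margin being 0.7 kcal/mol (so far does the span reach from its median); that margin is on the change of medium alone. This step's barrier by the rule is 50.3 kcal/mol plus 2.8 kcal/mol, which is 53.1 kcal/mol; the barrier computed in the conductor-like model of toluene is 52.9 kcal/mol; the two lie 0.2 kcal/mol apart, inside the margin; had nothing been added, 2.6 kcal/mol would lie between the two.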